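`CC(C)C[C:5]1=[C:8](Cl)[CH2:3][O:2][C:9](=O)[CH2:6]1>>CC(C)C[C:5]([C:8](Cl)=[CH2:3])=[CH2:6].O=[C:9]=[O:2]`

`O=[C:9]1[CH2:6][C:5](c2cccc(Cl)c2)=[C:8](Cl)[CH2:3][O:2]1>>O=[C:9]=[O:2].Clc1cccc([C:5](=[CH2:6])[C:8](Cl)=[CH2:3])c1`

Read from left to right, both reactions drawn here are of one class: each is a retro-hetero-Diels-Alder loss of carbon dioxide from a 3,6-dihydro-2-pyranone to a diene.

Same in the isobutyl member and the 3-chlorophenyl member: a six-membered ring, a cyclic ester, with one chlorine on the ring. Walking round it from the carbonyl carbon C9: C9 is bonded to the ring oxygen O2, O2 to the methylene carbon C3, C3 to C8, which bears the chlorine, C8 through a double bond to C5, C5 to the methylene carbon C6, and C6 back to C9. Two ring bonds break, C6-C9 and C3-O2, one on each side of the O2-C9 link. No bond forms between atoms that were apart. The rest is a reshuffling of bond orders as drawn: O2-C9 rises to a double bond, C6-C5 rises to a double bond, C8-C3 rises to a double bond, and C5-C8 drops to a single bond. The one change between the two: the isobutyl member has an isobutyl group on C5, the 3-chlorophenyl member a 3-chlorophenyl group on that same atom. C5 is in neither breaking bond; it sits right next to C6, one end of C6-C9, and it is an end of both C6-C5 and C5-C8. The group's own bond to C5 stays intact. The products are carbon dioxide, made of C9, O2 and the carbonyl oxygen, and an open-chain diene with its double bonds at C6-C5 and C8-C3, chlorine on C8 and the varied group on C5.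

Every barrier below is an electronic energy in the gas phase; a barrier means, for both members, the height above the reactant at its lowest located minimum; two barriers that lie 1.0 kcal/mol or less apart count as too close to call; each structure is the one optimised at B3LYP-D3(BJ)/def2-SVP, whatever the level of its energy.

The isobutyl member comes to a barrier of 41.3 kcal/mol at B3LYP-D3(BJ)/def2-SVP, the 3-chlorophenyl member to one of 39.4 kcal/mol; the gap is 1.9 kcal/mol, and the lower barrier is the 3-chlorophenyl member's.

At B3LYP-D3(BJ)/def2-TZVP the barrier is 37.9 kcal/mol for the isobutyl member and 36.6 kcal/mol for the 3-chlorophenyl member: the two lie 1.3 kcal/mol apart, and the 3-chlorophenyl member has the lower barrier.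

The change from B3LYP-D3(BJ)/def2-SVP to B3LYP-D3(BJ)/def2-TZVP moves the isobutyl member's barrier by -3.4 kcal/mol and the 3-chlorophenyl member's by -2.8 kcal/mol; the gap between the two, counted as the 3-chlorophenyl member's barrier less the isobutyl member's, changes from -1.9 kcal/mol to -1.3 kcal/mol, by 0.6 kcal/mol.

For the 387 pairs counted in this class, which 306 reactions make up, the sizes of the moves have these medians: 3.0 kcal/mol for a barrier, 0.4 kcal/mol for a gap; for eight of ten gaps the move is 0.8 kcal/mol or less; 267 of the pairs have a gap that is called at B3LYP-D3(BJ)/def2-SVP: at B3LYP-D3(BJ)/def2-TZVP the order is kept in 244 of these, turned round in none and too close to call in 23; the count holds this pair too.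

When a further pair of the class is taken up, the gap at B3LYP-D3(BJ)/def2-TZVP is estimated as the gap at B3LYP-D3(BJ)/def2-SVP, plus or minus 0.8 kcal/mol in eight cases of ten; against a gap's 0.4 kcal/mol, a barrier's own median move is 3.0 kcal/mol: twice as much or more; these numbers are on the change of level alone, not on how true either level is.

The gap of this pair moves by 0.6 kcal/mol, which lies within the 0.8 kcal/mol of eight in ten; the pair's order holds: the 3-chlorophenyl member has the lower barrier at B3LYP-D3(BJ)/def2-SVP and at B3LYP-D3(BJ)/def2-TZVP.

How often such an estimate holds was counted on some computed cases of the class; for further cases it may hold less often.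

Outside that comparison, on the same geometries, the more reliable ωB97M-V/def2-TZVP gives barriers of 46.2 kcal/mol for the isobutyl member and 45.5 kcal/mol for the 3-chlorophenyl member.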